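What has to be known before anything else is what stands on the page: `[CH:7]#[C:4]C#CC#CC#C/C=C/C=C/[C@H](O)C.c1cc(C[N:2]=[N+:5]=[N-:6])ccc1F>>C(#CC#C/C=C/C=C/[C@@H](C)O)C#C[c:4]1[n:2]([n:5][n:6][cH:7]1)Cc1ccc(F)cc1`. Read left to right, the step is a cycloaddition of an azide to a terminal alkyne that gives the 1,5-triazole. What do the structures themselves say? On the left, C4 and C7 share the terminal triple bond of a chain of conjugated triple bonds, with a hydrogen on C7 and the rest of the chain on C4. That chain runs on to two double bonds and a secondary alcohol. The azide has N2 on the benzyl methylene group, N5 in the middle and N6 at its terminus. On the right, C7-N6 and C4-N2 are new bonds. The product ring carries the fluorobenzyl group on N2 and the chain on C4, and C7 keeps its hydrogen.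

Two questions remain open. How large is the barrier, and how long are the new bonds at the saddle point?

The forecaster saw the drawings, the changing bonds, the method and what was asked, and no number. The forecaster reasoned that the azide and the alkyne must both bend, and that the azide would lose its delocalisation. The forecaster thought that the long conjugated chain should lower the acceptor orbital of the reacting triple bond and ease the bending at C4. It reasoned that attraction between the partners would give some of that gain back. It judged these effects against each other to reach a figure for the barrier. On the lengths, the forecaster reasoned that attack on C7 would push density onto C4, where the chain could delocalise it. It reasoned that N6 should meet an open carbon at C7. It expected C7-N6 to be the shorter of the two forming bonds for those reasons. It expected C4-N2 to be the longer, because that bond would join two substituted centres with the benzyl group beside the chain.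

What do the energies refer to? Numbers mean gas-phase electronic energy, counted from the complex of the two partners. The origin of structures and energies is a neural network potential named OrbMol v2. The potential mimics ωB97M-V with def2-TZVPD. A small network taught on like steps at the potential's target DFT level corrected geometries and energies alike.

How high is the climb, then? The computation returns a barrier that comes to 22.8 kcal/mol. The blind forecast of 20.0 kcal/mol for the barrier lay 2.8 kcal/mol too low. And the energy balance of the step? Overall it comes with a reaction energy of -70.4 kcal/mol from the first minimum to the last. One arrangement and conformer of the partners was followed, and a lower one is not ruled out.

What does a bond order mean here? GFN2-xTB supplied both the charges and the Wiberg bond orders. What has become of the old bonds at the saddle point? The alkyne carbons show a C7-C4 bond order of 2.40 in the transition structure. Along the azide stand an N2-N5 bond order of 1.49 and an N5-N6 bond order of 2.05. The new bonds show a C7-N6 bond order of 0.33 and a C4-N2 bond order of 0.22.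

What yardstick is there for the lengths? The product supplies one, with a C7-N6 length of 1.35 Å at the product end and C4-N2 at 1.36 Å at the product end. And the saddle point itself? The optimised structure has C7-N6 of length 2.06 Å at the saddle point. The guess of 2.03 Å for C7-N6 lay 0.03 Å too short. The same structure has C4-N2 measuring 2.19 Å in the transition structure. The forecast of 2.22 Å for C4-N2 lay 0.03 Å too long.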